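Let us begin with what the forecaster could see: the drawn structures, the bonds that change, the level and the medium. It saw no number of the calculation. On the board we have `Fc1ccc([N:5]=[N+:3]=[N-:9])cc1.CC[C:7]#[CH:8]>>CC[c:7]1[n:5](-c2ccc(F)cc2)[n:3][n:9][cH:8]1`. As drawn, from left to right, this step is a 1,3-dipolar cycloaddition of an azide to an alkyne. Partner A is `[N-:9]=[N+:3]=[N:5]c1ccc(F)cc1`, which bears N3, N5 and N9, and partner B is `[CH:8]#[C:7]CC`, which bears C7 and C8. Reading the drawing, we find N3 in the middle of the three nitrogens, joined to N5 and to N9. The aryl ring with its para fluorine stands on N5. C7 and C8 are the two carbons of the triple bond: C7 carries the ethyl group and C8 carries a hydrogen. Two bonds form, N5-C7 and N9-C8, and a ring of five atoms closes.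

The forecaster argued that the barrier should come mainly from bending both linear partners into the ring geometry. The forecaster judged the fluorine and the ethyl group weak in their electronic influence, and it expected a barrier typical of an unactivated azide and alkyne. The forecaster reasoned that N9 should be the more reactive end of the azide and that C8 should be the more open carbon. It expected those two atoms to make the shorter contact. N5 and C7 should stay further apart, with the aryl ring and the ethyl group close by. The forecaster pictured the reactants only partly bent, and it concluded that the transition state should be central.

Now to the calculation. The optimised saddle point has a single imaginary frequency of 409i cm-1, and the path has a single stage. How long is the contact at the terminal carbon? The computed geometry has N9-C8 at 2.09 Å at the transition state. The forecast of 2.15 Å for N9-C8 came out 0.06 Å too long, which counts as a hit. At the carbon with the ethyl group, we read N5-C7 at 2.28 Å. The forecast of 2.30 Å for N5-C7 came out 0.02 Å too long, which counts as a hit. Once the ring has closed, we find N9-C8 at 1.36 Å at the product end of the path and N5-C7 at 1.37 Å.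

Next we want the cost of reaching the saddle point. Energies are given in electronic energy at ωB97X-D/def2-TZVP//B3LYP-D3(BJ)/def2-SVP in the gas phase and a barrier is counted from the separated molecules, unless something else is named. We start with the cost of deforming each partner: the electronic distortion energy of partner A at B3LYP-D3(BJ)/def2-SVP in the gas phase, 19.4 kcal/mol, is larger than that of partner B, 7.9 kcal/mol. Against that stands an electronic interaction energy of -13.7 kcal/mol between the two distorted partners at the transition state at B3LYP-D3(BJ)/def2-SVP in the gas phase. How high is the saddle point? With the saddle point and the minima on both sides kept as optimised at B3LYP-D3(BJ)/def2-SVP, the barrier in electronic energy above the separated molecules in the gas phase comes to 13.7 kcal/mol at B3LYP-D3(BJ)/def2-SVP, 19.6 kcal/mol at M06-2X/6-311+G(d,p), 19.0 kcal/mol at ωB97X-D/6-311+G(d,p), 17.9 kcal/mol at ωB97X-D/def2-SVP and 21.3 kcal/mol at ωB97X-D/def2-TZVP. The blind forecast of 27.0 kcal/mol for the barrier in electronic energy above the separated molecules at ωB97X-D/def2-TZVP//B3LYP-D3(BJ)/def2-SVP in the gas phase came out 5.7 kcal/mol too high.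

The whole step comes out with a reaction energy that comes to -70.1 kcal/mol in electronic energy between the separate, relaxed molecules of the two sides at ωB97X-D/def2-TZVP//B3LYP-D3(BJ)/def2-SVP in the gas phase. On the frontier orbitals, the gap from the HOMO of partner A to the LUMO of partner B at B3LYP-D3(BJ)/def2-SVP, 7.4 eV, is larger than the gap from the HOMO of partner B to the LUMO of partner A at B3LYP-D3(BJ)/def2-SVP, 6.1 eV. Let us now look at the electrons at the saddle point. The charges are IAO charges and the bond orders are of Wiberg's kind, in the IAO basis, at B3LYP-D3(BJ)/def2-SVP. Between the partners, partner B has given up 0.06 e of charge at the transition state, and partner A has taken up 0.06 e of charge at the transition state. Along the path we find -0.26 e on N5 at the reactant end of the path and then -0.20 e on N5 at the transition state. Its partner atom in the new contact has -0.02 e on C7 at the reactant end of the path and then 0.01 e on C7 at the transition state.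

What do the bonds themselves look like on the board at this point? The saddle point has N5-C7 with a bond order of 0.24 and N9-C8 with a bond order of 0.34. The old framework stands at N5-N3 with a bond order of 1.41, N3-N9 with a bond order of 2.11 and C7-C8 with a bond order of 2.52. How far have the new bonds come? N5-C7 stands at 19% of its change in bond order, and N9-C8 stands at 25% of its change in bond order. The two forming bonds have made 22% of their change in bond order on average. The structure also has a synchronicity of 0.87 at the transition state. The blind forecast that the transition state would be central does not hold: this is an early transition state.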